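The forecaster's first thought was that the cyano group would slide from one end of the azaallyl unit to the other. Before going on with that reasoning, I write down for myself what the drawn structures say. The reactant is `C/[N:7]=[C:6](\N)[C:3](C)(C)[C:9]#N` and the product is `C[N:7]([C:9]#N)[C:6](N)=[C:3](C)C`. C3 carries two methyl groups, the cyano carbon C9 and the amidine carbon C6. C6 carries an amino group and is doubly bonded to N7, which bears a methyl group. In the step, N7-C9 forms and C3-C9 breaks. C3-C6 rises to a double bond, and C6-N7 drops to a single bond. The reacting atoms C3, C6, N7 and C9 make a ring of four atoms at the saddle point.

Now the reasoning toward the barrier. The forecaster pictured a polarised transition state that would look like an ion pair. It reasoned that cyanide should leave easily as a linear unit carrying the negative charge on carbon. The forecaster argued that the cation left at C3 would be stabilised by the two nitrogen lone pairs and by the two methyl groups, but it was mistaken about the lone pairs, neither of which can donate to C3 by resonance. Against that, the forecaster judged that a four-centre arrangement with a bridging cyano group would be costly, and that the carbon-cyano bond to be cut would be strong. Weighing the two sides, it expected a barrier that could still be climbed.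

On geometry, the forecaster expected C9 to sit roughly midway between C3 and N7, with both partial bonds stretched. It reasoned that a breaking carbon-carbon bond should be intrinsically longer than a forming nitrogen-carbon bond, so that C3-C9 would be the longer of the two contacts. The forecaster assumed that product and reactant would lie close in energy, and it concluded that the transition state should be central.

Next, the computed side, geometry to begin with. At the reactant minimum the optimised structure has a C3-C9 distance of 1.48 Å at the reactant end of the path. The saddle point shows a C3-C9 distance of 1.97 Å at the transition state. On this breaking bond: the forecast of 2.25 Å for C3-C9 came out 0.28 Å too long. For the other contact the calculation finds an N7-C9 distance of 1.45 Å, to be set beside an N7-C9 distance of 1.33 Å at the product end of the path. The blind forecast of 2.05 Å for N7-C9 at the transition state came out 0.60 Å too long.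

A note on conventions so I do not mix things up when I reread this: bond orders are Wiberg bond orders in the IAO basis and charges are IAO charges, at B3LYP-D3(BJ)/def2-SVP. The four changing bonds can then be read one at a time. The migrating carbon has a bond order of 0.92 for N7-C9 at the transition state and a bond order of 0.45 for C3-C9. In the backbone there is a bond order of 1.11 for C3-C6 and a bond order of 1.34 for C6-N7. Expressed as progress, N7-C9 stands at 77% of its change in bond order, and C3-C9 stands at 56% of its change in bond order. For the pair, the two forming and breaking bonds have made 67% of their change in bond order on average. Where the saddle point lies along the path is the next question, and here the blind forecast that the transition state would be central does not hold: the transition state is late. As to the shape of the path, the path runs in one stage.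

Charges, each with its reactant value next to it. N7 carries -0.35 e on N7 at the reactant end of the path and -0.13 e on N7 at the transition state. C3 carries 0.01 e on C3 at the reactant end of the path and -0.13 e on C3 at the transition state. C9 carries 0.14 e on C9 at the reactant end of the path and 0.13 e on C9 at the transition state. The forecast of an ion pair with a cation at C3 does not hold: C3 turns negative and C9 stays positive.

Finally the energies, with the convention stated once: what follows is electronic energy at ωB97M-V/def2-TZVP on geometries from B3LYP-D3(BJ)/def2-SVP in the gas phase wherever nothing else is named, with each barrier counted from the minimum at the reactant end of the path. Between the two minima the computation gives a reaction energy of 14.1 kcal/mol in electronic energy between the minima at the two ends of the path at ωB97M-V/def2-TZVP//B3LYP-D3(BJ)/def2-SVP in the gas phase. At this level the step is more uphill than the forecaster's guess that product and reactant would lie close in energy. The climb to the four-membered saddle point comes out as a barrier of 59.8 kcal/mol in electronic energy above the minimum at the reactant end of the path at ωB97M-V/def2-TZVP//B3LYP-D3(BJ)/def2-SVP in the gas phase. Regarding that height, the blind forecast of 32.0 kcal/mol for the barrier in electronic energy above the minimum at the reactant end of the path at ωB97M-V/def2-TZVP//B3LYP-D3(BJ)/def2-SVP in the gas phase came out 27.8 kcal/mol too low.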